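Look at the groups on the reacting atoms in this drawing: `Clc1ccccc1C[N:9]1CC=C(c2nc3ccccc3s2)CC1.Fc1ccc([CH2:4][Br:8])cc1>>Fc1ccc([CH2:4][N@@+:9]2(Cc3ccccc3Cl)CC=C(c3nc4ccccc4s3)CC2)cc1.[Br-:8]`. N9 is a ring nitrogen with three carbons on it, and one of those carbons is a benzyl carbon whose ring bears chlorine. C4 is a methylene carbon that sits between Br8 and a ring with fluorine para to it. Which bonds change? N9-C4 forms and C4-Br8 breaks. As drawn, from left to right, this step is a displacement of halide from an alkyl halide by a tertiary amine.

What would you say before seeing any numbers? The forecaster reasoned that two neutral partners become an ion pair, with nothing outside them to stabilise the growing charge. It expected a barrier much raised by that charge separation. It also expected the benzylic position and the bromide leaving group to lower the barrier. The three carbons on N9 should push it up somewhat. The forecaster pictured a fairly late transition state. It expected C4-Br8 to be well stretched there, and it expected N9 to stand somewhat back from C4.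

So where do the two bonds stand at the transition state? The optimised structure has 2.02 Å for N9-C4 and 2.58 Å for C4-Br8 at the transition state, with an angle N9-C4-Br8 of 158° at the transition state. For scale, the calculation gives C4-Br8 at 1.96 Å at the reactant end of the path and N9-C4 at 1.53 Å at the product end of the path. The blind forecast of 2.10 Å for N9-C4 at the transition state was 0.08 Å too long, which counts as a hit. The forecast of 2.50 Å for C4-Br8 was 0.08 Å too short, which counts as a hit.

How far have those bonds changed in electronic terms? Charges are GFN2-xTB charges and bond orders are Wiberg bond orders from GFN2-xTB, on the potential's geometries. The saddle point carries an N9-C4 bond order of 0.33 at the transition state and a C4-Br8 bond order of 0.46. And which partner gives electrons? The substrate has given up charge at the transition state, and the fluorobenzyl bromide has taken up charge at the transition state.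

That leaves one question for you: how high is the barrier? Unless the sentence names something else, read every energy as electronic energy from OrbMol v2 in the gas phase and every barrier as measured from the complex of the two partners. OrbMol v2 is a neural network potential trained on ωB97M-V/def2-TZVPD energies and forces; only one starting conformer was followed. This step comes out with a 29.8 kcal/mol barrier. The blind forecast of 21.0 kcal/mol for the barrier was 8.8 kcal/mol too low.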